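The forecaster thought first of a four-membered ring being opened by an amine in one event. It reasoned that the amine nitrogen would have to reach the carbonyl carbon while its own hydrogen reached the neighbouring ring carbon. It pictured four atoms packed into a tight cycle, and it judged that the motions required of them would be poorly aligned. The nitrogen lone pair was expected to approach the carbonyl from one direction, while the hydrogen would have to find a carbon that could accept it only as its ring bond stretched. With nothing at hand to shuttle the hydrogen, the forecaster expected the climb to be costly.

The forecaster reasoned that several things should ease the climb. It thought that opening the small ring would give energy back. It argued that the hydroxyl group and the ring nitrogen next to the departing carbon should steady whatever builds up there. It assumed that the amine would attack such a ketone readily, and that a sturdy amide product would pull the reaction along. Against this, the forecaster judged that the hydrogen shift should be expensive by its nature. Weighing the two sides, it guessed a barrier. It expected the ring bond to be stretched beyond an ordinary single bond, and it expected the bond from nitrogen to hydrogen to be lengthened yet still engaged. The forecaster concluded that bond making and bond breaking would be about equally advanced, so it guessed a central transition state.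

Now the structures themselves. The ketone is `CN1C[C:9](=O)[CH:4]1O`, the amine is `C[NH:1]C`, and the single product is `CN(C[C:9](=O)[N:1](C)C)[CH2:4]O`. Two bonds form, N1-C9 and C4-H1. Two bonds break, N1-H1 and C4-C9. In the reactant C4 and C9 are neighbours in the four-membered ring; in the product they are no longer bonded, C9 is the carbonyl carbon of an amide, and C4 carries the former H1 beside its hydroxyl group. At the saddle point the reacting atoms N1, C9, C4 and H1 form a ring of four.

For the geometry of that ring, the calculation gives C4-H1 at 1.75 Å and N1-C9 at 1.58 Å and N1-H1 at 1.10 Å and C4-C9 at 2.41 Å at the transition state. A word on the bookkeeping of bonds and charges: the charges are IAO charges and the bond orders are of Wiberg's kind, in the IAO basis, at B3LYP-D3(BJ)/def2-SVP on the data set's geometries. On the two forming bonds, the bond order of N1-C9 at the transition state, 0.78, is larger than that of C4-H1, 0.20. On the two breaking bonds, the bond order of C4-C9 at the transition state, 0.21, is smaller than that of N1-H1, 0.62. How far has each bond changed at the saddle point? For the bonds at C9, N1-C9 stands at 62% of its change in bond order at the transition state, and C4-C9 stands at 78% of its change in bond order. For the bonds at H1, N1-H1 stands at 32% of its change in bond order, and C4-H1 stands at 22% of its change in bond order. Over the whole set, on average the four forming and breaking bonds stand at 48% of their change in bond order. The calculation also finds a charge of -0.22 e on C4 and a charge of 0.41 e on C9. The hydrogen and its nitrogen show a charge of 0.27 e on H1 and a charge of -0.14 e on N1.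

That leaves the question of height. As to the convention, barriers are counted from the separate reactants, each as the data set optimised it on its own; unless something else is named they are given in electronic energy, in the gas phase, at B3LYP-D3/TZVP. The RGD1 data set reports no path followed from this saddle point at a DFT level; it assigned the saddle point to this reaction with a trained classifier; the energies, at B3LYP-D3/TZVP, are the set's own, and the bond orders and charges are ours, at B3LYP-D3(BJ)/def2-SVP on the set's geometries. The calculation gives a 34.8 kcal/mol barrier in electronic energy at B3LYP-D3/TZVP in the gas phase (above the separate reactants, each as the data set optimised it on its own). For the balance between the two sides it gives a reaction energy in electronic energy at B3LYP-D3/TZVP in the gas phase (between the molecules of the two sides, each as the data set optimised it on its own) that comes to -45.0 kcal/mol. For the way back it gives a 79.8 kcal/mol reverse barrier in electronic energy at B3LYP-D3/TZVP in the gas phase (above the product as the data set optimised it on its own).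

Now the verdicts, item by item. On the barrier: the blind forecast of 40.0 kcal/mol for the barrier in electronic energy at B3LYP-D3/TZVP in the gas phase (above the separate reactants, each as the data set optimised it on its own) lies 5.2 kcal/mol over the calculated value. On the ring bond: the blind forecast of 2.05 Å for C4-C9 at the transition state is 0.36 Å shorter than the calculated value. On the bond from nitrogen to hydrogen: the forecast of 1.30 Å for N1-H1 is 0.20 Å longer than the calculated value. On the look of the saddle point: the blind forecast that the transition state would be central holds: the transition state is central.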